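`C[C:1]#[CH:8].C1CCC([S:3][OH:7])C1>>C[C:1](=[CH2:8])[S@:3](C1CCCC1)=[O:7]`

`C[C:1]#[CH:8].COc1cccc([S:3][OH:7])c1>>COc1cccc([S@:3]([C:1](C)=[CH2:8])=[O:7])c1`

The two reactions shown share their class: either one, taken from left to right as drawn, is a syn addition of a sulfenic acid to an alkyne over five centres, giving the vinyl sulfoxide.

One change between the two: the group on S3, a cyclopentyl ring in the cyclopentyl member and a 3-methoxyphenyl ring in the 3-methoxyphenyl member. Left-hand side, in both: propyne, with the methyl on C1 and the terminal hydrogen on C8, plus a sulfenic acid whose S3 carries the varied group and O7, with H7 on O7. Right-hand side, in both: a single molecule, the vinyl sulfoxide. New there: C8-H7 forms and C1-S3 forms, two new bonds. Gone: O7-H7 breaks. C8-C1 is drawn triple on the left and double on the right; the sulfur-oxygen bond is drawn single on the left and double on the right. C1 now holds the methyl and S3, and C8 is a methylene end. Position of the varied group: directly on S3 on both sides, so on an atom whose bonds change. In each member a ring carbon is the atom bonded to S3. In the 3-methoxyphenyl member the methoxy group stands meta to that carbon, neither on an atom whose bonds change nor next to one.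

The level B3LYP-D3(BJ)/def2-SVP and electronic energy are common to the four reaction energies; in the solvent model no structure is relaxed again: reactants and products stand as optimised in the gas phase; one definition serves both members: right-hand side less left-hand side, taken between the separate, relaxed molecules of the two sides; lower means further towards the negative; at 1.0 kcal/mol or less apart, two reaction energies are too close to call.

For the reaction energy in the gas phase the calculation returns -27.5 kcal/mol for the cyclopentyl member and -25.3 kcal/mol for the 3-methoxyphenyl member, so that the cyclopentyl member lies 2.2 kcal/mol lower.

In a conductor-like polarizable continuum model of acetonitrile, -26.6 kcal/mol is computed as the reaction energy of the cyclopentyl member, -23.3 kcal/mol as that of the 3-methoxyphenyl member; the cyclopentyl member's reaction energy is the lower of the two, by 3.3 kcal/mol.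

The difference, the 3-methoxyphenyl member's reaction energy less the cyclopentyl member's, is what a formal exchange would cost or give: the 3-methoxyphenyl member's reaction forwards together with the cyclopentyl member's backwards.

As the medium changes, the cyclopentyl member's reaction energy shifts by +0.9 kcal/mol, the 3-methoxyphenyl member's by +2.0 kcal/mol: the difference goes from +2.2 kcal/mol to +3.3 kcal/mol, a change of 1.1 kcal/mol.

In this class, where 217 pairs of 172 reactions are counted, 0.5 kcal/mol is the median size of a difference's change, 0.7 kcal/mol that of a reaction energy's shift; in eight pairs out of ten the change is 0.9 kcal/mol or less; for the 144 pairs that can be ranked in the gas phase, the ranking in the conductor-like model of acetonitrile is the same in 133, reversed in none and too close to call in 11; this pair is part of that count.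

If a further pair from the class is to be judged, the difference in the conductor-like model of acetonitrile can be put equal to the one in the gas phase, a rule that is off by 0.9 kcal/mol or less eight times out of ten; the lower member stays the lower in 133 of 144 pairs that can be ranked; single reaction energies are shifted more, but less than twice as much: 0.7 kcal/mol against 0.5 kcal/mol in the median; what is measured is the change of medium, not the error of the continuum model.

Held against that rule, this pair's difference changes by 1.1 kcal/mol, outside the rule's 0.9 kcal/mol; the ranking is the same both times: the cyclopentyl member lies lower in the gas phase and in the conductor-like model of acetonitrile.

How often such an estimate holds was counted on some computed cases of the class; for further cases it may hold less often.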